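Bonds to make and break, read off `CC1=[CH:2][C@@H:5]2[N:7]=[N:3][C@@:1]1(C)[N:9]=[N:6]2>>Cc1[c:1](C)[n:3][n:7][cH:5][cH:2]1.[N:6]#[N:9]`: C1-N9 and N6-C5 break, and no two atoms that start unbonded end up bonded.

The step drawn here, read from left to right, is a retro-Diels-Alder loss of dinitrogen from the bicyclic adduct of an azine and an alkyne.

The reactant is one bicyclic molecule with C1 and C5 as its bridgeheads. Three bridges of two atoms each run between them: N3 and N7, N9 and N6, and C2 with an unlabelled ring carbon. Each bridge holds one double bond as drawn. C1 is a quaternary carbon bearing a methyl group, and C5 bears a hydrogen. The unlabelled bridge carbon bears the second methyl group, and C2 bears a hydrogen. Both breaking bonds belong to the bridge of N9 and N6, one at each end: C1-N9 on the C1 side, N6-C5 on the C5 side.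

The product side has two molecules. One is dinitrogen, made of N9 and N6, and the N9-N6 double bond of the reactant becomes its triple bond. The other is a six-membered ring with two adjacent nitrogens and two adjacent methyl-bearing carbons. Of the eight ring atoms in the reactant, six end up in that ring and two in dinitrogen. N3 and N7 are the adjacent nitrogens of the product ring. C1-N3, C5-N7 and C5-C2, single as drawn in the reactant, gain double-bond character there, and N7-N3 gives up the pure double bond it has in the reactant.

A single level serves throughout, B3LYP-D3(BJ)/def2-SVP in the gas phase, for geometries and harmonic frequencies too; throughout this class one molecule becomes two; a reaction energy here is the product side's energy less the reactant side's, taken between the separate, relaxed molecules of the two sides; each species counts as an ideal gas at 1 atm, 298.15 K. A correction of -13.4 kcal/mol leads from this step's reaction energy of -59.7 kcal/mol in electronic energy to -73.1 kcal/mol in free energy. By itself the entropy term is -12.5 kcal/mol: each of the two products has translation and rotation of its own, where the one reactant had a single share; beside the entropy term stands -0.9 kcal/mol of zero-point energy and thermal enthalpy. Whatever the class, over 8,144 computed steps in which one molecule becomes two, the largest with 24 non-hydrogen atoms, the median of the corrections is -15.1 kcal/mol and four in five fall between -17.1 kcal/mol and -13.3 kcal/mol; where no class is known, take 15.1 kcal/mol off the electronic reaction energy and keep a margin of 2.0 kcal/mol. The margin is too narrow for some kinds of splitting, though, which take off about 18 kcal/mol. Set apart as this class, 44 counted steps show a median correction of -13.4 kcal/mol, with -14.2 kcal/mol to -13.1 kcal/mol for four in five; this step's own correction lies inside that range. To estimate the reaction energy in free energy of a further step of this class, take 13.4 kcal/mol off its electronic reaction energy and allow 0.8 kcal/mol (how far that range reaches from its median); the two margins come from how far the corrections scatter; the error of the level itself is in neither. On this step, by the count of molecules alone, -59.7 kcal/mol less 15.1 kcal/mol gives -74.8 kcal/mol, 1.7 kcal/mol from the computed -73.1 kcal/mol: inside the count's margin of 2.0 kcal/mol. With the class's median, -59.7 kcal/mol less 13.4 kcal/mol, the estimate for this step, -73.1 kcal/mol, meets the computed value to the tenth; on this step the class's rule is the closer of the two.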